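What path does the step `O=C/[CH:7]=[CH:5]/[CH2:6][O:1][C:2]#[N:4]>>O=C[C@@H:7]([N:4]=[C:2]=[O:1])[CH:5]=[CH2:6]` follow, and how high is its barrier?

In the reactant, O1 sits on the methylene carbon C6 and bears C2, which is triply bonded to N4. C6 is joined to C5, C5 is double-bonded to C7, and C7 carries the aldehyde group. In the drawn product, N4 sits on C7, C2 links N4 and O1 in an isocyanate group, and C5 and C6 form a terminal alkene. N4-C7 forms and O1-C6 breaks. C5-C7 drops to a single bond and C2-N4 to a double bond, while C5-C6 and C2-O1 each rise to a double bond. In the transition state the reacting atoms form a ring of six atoms.

As drawn, from left to right, this step is a [3,3]-sigmatropic rearrangement of an allylic cyanate or thiocyanate to an isocyanate or isothiocyanate.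

The forecaster reasoned that the cyanate group would be an excellent leaving group. Breaking of O1-C6 was expected to be the leading motion, and N4-C7 was expected to be still long at the saddle point. The aldehyde on C7 was expected to pull electron density from that alkene terminus and so to help formation of N4-C7, a premise that is probably mistaken, since the aldehyde makes the far carbon, C5, the electrophilic end of the alkene. Loss of the conjugation between the aldehyde and the alkene should raise the cost somewhat. The forecaster judged that these two effects would roughly offset each other. The forecaster concluded that the path would run in a single stage with no intermediate. It reasoned that the transition state would lie roughly midway between reactant and product.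

The level is B3LYP-D3(BJ)/def2-SVP in the gas phase, the energies are given in electronic energy and a barrier is counted from the minimum at the reactant end of the path, unless something else is named. By bond order is meant the Wiberg bond order in the IAO basis, by charge the IAO charge.

The bonds to watch along the path are N4-C7 and O1-C6. Once 2% of the stretch of the path in which the bonds change lies behind, the electronic energy at B3LYP-D3(BJ)/def2-SVP in the gas phase has come to 7.7 kcal/mol above the minimum at the reactant end of the path; N4-C7 measures 2.72 Å (bond order 0.02), O1-C6 measures 1.54 Å (0.79).

Where does the transition state lie? The transition state comes at 29% of the stretch of the path in which the bonds change. On the position of this saddle point, the blind forecast that the transition state would be central does not hold: early or late is judged here by the bond orders: on average the two forming and breaking bonds have come 37% of their way at the transition state (early under 40%, late over 60%), which makes it early; the place on the way, in per cent of the stretch, is a second measure.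

How high is the saddle point? The calculation gives a barrier of 19.4 kcal/mol at ωB97M-V/def2-TZVP//B3LYP-D3(BJ)/def2-SVP in the gas phase, in electronic energy, above the minimum at the reactant end of the path. Beside it stands a barrier of 14.9 kcal/mol at B3LYP-D3(BJ)/def2-SVP in the gas phase, in electronic energy, above the minimum at the reactant end of the path. The blind forecast of 24.0 kcal/mol for the barrier in electronic energy above the minimum at the reactant end of the path at B3LYP-D3(BJ)/def2-SVP in the gas phase was 9.1 kcal/mol too high.

Do the bonds change together or one after the other? The blind forecast that O1-C6 would change before N4-C7 along the path holds: along the path N4-C7 lags behind O1-C6. O1-C6 is half changed at 24% of the stretch of the path in which the bonds change, and N4-C7 is half changed at 57% of that stretch. The blind forecast that the path would run in one stage holds: along the path the bonds change in one stage.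

Then the bond to look at is N4-C7, with O1-C6 beside it. Once 75% of the stretch of the path in which the bonds change lies behind, the electronic energy at B3LYP-D3(BJ)/def2-SVP in the gas phase has come to 7.7 kcal/mol below the minimum at the reactant end of the path; N4-C7 measures 1.65 Å (bond order 0.77), O1-C6 measures 2.62 Å (0.02).

At 75% of that stretch the path is not yet at its end: the energy there lies 19.9 kcal/mol above the minimum at the product end of the path. The whole step comes out with a -27.6 kcal/mol reaction energy at B3LYP-D3(BJ)/def2-SVP in the gas phase, in electronic energy, between the minima at the two ends of the path.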